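`N#C[C:7]1=[C:9](c2cccc(Cl)c2)[O:4][C:1](=[O:2])[C:10]1=[O:6]>>N#C[C:7]([C:9](c1cccc(Cl)c1)=[O:4])=[C:10]=[O:6].[C-:1]#[O+:2]`

`CCC[C:9]1=[C:7](C#N)[C:10](=[O:6])[C:1](=[O:2])[O:4]1>>CCC[C:9]([C:7](C#N)=[C:10]=[O:6])=[O:4].[C-:1]#[O+:2]`

As drawn, from left to right, either reaction is a loss of carbon monoxide from a furan-2,3-dione to an alpha-oxoketene.

Same in both: a five-membered ring carrying two neighbouring carbonyl groups and a cyano group. Going round from C1, which carries O2, comes O4, then C9, then C7, then C10, which carries O6, and C10 is bonded back to C1. C7-C9 is the ring double bond, and the cyano group sits on C7.

Two bonds break, O4-C1 and C1-C10, and no bond forms as drawn. That takes C1 out of the ring with O2 still attached, C1-O2 rising to a triple bond, and the remaining atoms open into a chain. O4-C9 rises to a double bond, which makes C9 a ketone carbon. C7-C9 drops to a single bond. C10-C7 rises to a double bond, and with O6 still on C10 this gives the ketene unit across C7, C10 and O6. The products are carbon monoxide, made of C1 and O2, and the open-chain alpha-oxoketene, with the cyano group still on C7.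

The one change is the group on C9: a 3-chlorophenyl ring in the 3-chlorophenyl member, a propyl chain in the propyl member. C9 is an end of neither broken bond. It is bonded directly to O4, which loses its bond to C1, and the group therefore sits one atom away from that breaking bond.

Each structure is the one optimised at B3LYP-D3(BJ)/def2-SVP, whatever the level of its energy; the kind of energy and the medium stay the same throughout: electronic energy, in the gas phase; which barrier is the lower is said only for gaps over 1.0 kcal/mol; a barrier means, for both members, the height above the reactant at its lowest located minimum.

At B3LYP-D3(BJ)/def2-SVP one finds a barrier of 32.1 kcal/mol for the 3-chlorophenyl member and of 28.5 kcal/mol for the propyl member; between the two lies a gap of 3.6 kcal/mol, the propyl member being the lower.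

At B3LYP-D3(BJ)/def2-TZVP the barrier is 28.1 kcal/mol for the 3-chlorophenyl member and 24.6 kcal/mol for the propyl member; the gap is 3.5 kcal/mol, and the lower barrier is the propyl member's.

From B3LYP-D3(BJ)/def2-SVP to B3LYP-D3(BJ)/def2-TZVP the 3-chlorophenyl member's barrier moves by -4.0 kcal/mol and the propyl member's by -3.9 kcal/mol; the gap, the propyl member's barrier less the 3-chlorophenyl member's, goes from -3.6 kcal/mol to -3.5 kcal/mol: a move of 0.1 kcal/mol.

For the 365 pairs counted in this class, which 258 reactions make up, a single barrier moves by a median of 3.5 kcal/mol, the gap of a pair by a median of 0.2 kcal/mol, signs left aside; eight of ten gaps stay within 0.7 kcal/mol; counted over the 208 pairs whose gap is called at B3LYP-D3(BJ)/def2-SVP: the same order at B3LYP-D3(BJ)/def2-TZVP in 191, the other order in none, too close to call in 17; this pair is among those counted.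

With a further pair of the class in view, the estimate of the gap at B3LYP-D3(BJ)/def2-TZVP is the gap at B3LYP-D3(BJ)/def2-SVP, to within 0.7 kcal/mol in eight cases of ten; a barrier by itself moves by 3.5 kcal/mol in the median, at least twice as far as a gap (0.2 kcal/mol); the 0.7 kcal/mol comes from the spread of the gaps' moves and says nothing of the error of either level.

Here the gap moves by 0.1 kcal/mol, which is within the allowance of 0.7 kcal/mol; and the order stands: the lower barrier is the propyl member's at B3LYP-D3(BJ)/def2-SVP and at B3LYP-D3(BJ)/def2-TZVP.

How often such an estimate holds was counted on some computed cases of the class; for further cases it may hold less often.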